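I begin with the drawing: `c1c(-c2ccc(C3(C(O)=O)CC3)cc2)ccc(c1)-n1c([c:4]nn1)N(C[CH:5]=[CH2:6])C(=O)O[C@@H](c1ccccc1)C>>C[C@H](c1ccccc1)OC(=O)N1C[C@H:5]([CH2:6])[c:4]2c1n(-c1ccc(cc1)-c1ccc(C3(CC3)C(=O)O)cc1)nn2`. C4 is a carbon of the triazole ring, and it carries the unpaired electron. The ring carbon next to C4 bears a nitrogen. That nitrogen carries a carbamate carbonyl group and an allyl group. C5 is the inner alkene carbon of the allyl group. C6 is its methylene end.

I fix the bonds now. One bond forms, C5-C4. C6-C5 becomes single, and the product has its unpaired electron on C6.

As drawn, the step is a closure of a five-membered ring by an aryl radical onto an allyl group.

The forecaster reasoned that an aryl-type radical is very reactive. It expected a small intrinsic barrier and an early transition state. The forecaster argued that the outward splay of bonds on a five-membered ring would make reaching C5 costly. It also thought that twisting the tether would cost energy. Polar stabilisation from the alkene should partly offset these costs. The forecaster judged that an early transition state would keep the forming bond long. It thought the tether might pull that bond slightly shorter than in an intermolecular addition.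

Now the transition state. The optimised structure shows C5-C4 measuring 2.21 Å in the transition state.

The forecast of 2.25 Å for C5-C4 is 0.04 Å longer than the calculated value.

I turn to the alkene bond. The calculation finds C6-C5 of length 1.32 Å at the path's reactant end, C6-C5 at 1.35 Å in the transition state and C6-C5 at 1.48 Å at the end of the path.

What is the barrier? Numbers mean gas-phase electronic energy, measured from the starting minimum. A neural network potential named OrbMol v2 yielded both energies and geometries. The climb comes out as an 8.2 kcal/mol barrier. The barrier is that of a single starting conformer.

The blind forecast of 8.0 kcal/mol for the barrier lies 0.2 kcal/mol under the calculated value.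

I close the step with a reaction energy of -26.7 kcal/mol, between the path's two minima. The potential was fitted to ωB97M-V with def2-TZVPD.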